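How high is the barrier for opening this four-membered ring, and how far does that number shift from one setting to the next?

Let us take it slowly, and begin with the groups on the reacting atoms in `CC[C@H:5]1[C:6](=O)[CH:3]=[C:1]1Cl>>CC/[CH:5]=[C:1](\Cl)[CH:3]=[C:6]=O`. On the left stands a ring of four carbons, with C1, C3, C6 and C5 in that order around it. C5 carries the ethyl group and one hydrogen, and it is the stereocentre of the molecule. Its neighbour C6 is the carbonyl carbon, with its oxygen outside the ring. Its other neighbour, C1, carries the chlorine atom and is doubly bonded to C3. C3 carries one hydrogen and is joined by a single bond to C6, which completes the ring.

Now walk along the right-hand side. There is no ring there, but an open chain: the ethyl group on C5, then C5 doubly bonded to C1, C1 with its chlorine, C3 with its hydrogen, and C6 at the end, doubly bonded to C3 and to its oxygen. That end of the chain is a ketene.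

Both sides hold the same atoms, and each group stays on its carbon. What has to change, then? Set the two drawings next to each other and one link is missing on the right: C6-C5 breaks. No new bond forms between atoms that were apart. C1-C5 rises to a double bond, and so does C6-C3, while C3-C1 drops to a single bond. On the right C5 is a doubly bonded carbon with a hydrogen and the ethyl group, and its stereocentre is gone. All of this is one step, with one saddle point between the two minima. The height of that saddle point is what you asked about.

Energies are electronic, at B3LYP-D3(BJ)/def2-SVP; the barrier is counted from the minimum at the reactant end of the path; each number in a solvent rests on single points at the gas-phase geometries and is set against the gas phase; 0.5 kcal/mol or less counts as about the same. The calculation finds a barrier of 22.8 kcal/mol in the gas phase for this ring opening. With the conductor-like model, acetonitrile raises the barrier by 1.5 kcal/mol; toluene raises it by 0.8 kcal/mol. With SMD, acetonitrile raises the barrier by 1.8 kcal/mol; toluene raises it by 1.2 kcal/mol. The conductor-like model and SMD lie within 0.5 kcal/mol of each other in the barrier, for each solvent. Charges are IAO charges. The labelled atoms are the four ring carbons C1, C3, C5 and C6 as drawn: C6-C5 breaks, C6-C3 and C1-C5 each rise to a double bond, and C3-C1 drops to a single bond. At the transition state the labelled atoms bear 0.17 e more charge, signs aside, than at the reactant end of the path. Take 100 steps computed alike whose labelled atoms bear over 0.10 e more charge, signs aside, at the transition state: acetonitrile in the conductor-like model lowers the barrier in 64 of them, leaves it about the same in 20 and raises it in 16; this step is among the 16 with the higher barrier; in SMD acetonitrile raises this step's barrier.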